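The bonds that form and break in this case belong to one step between a ketone and a ruthenium hydride complex: `COc1ccc(COc2ccc3c(c2)OC[C:1]3=[O:4])cc1.[RuH:5]<-1<-2<-3<-4<-5<-6(<-[cH]7[cH]6[c]2(C)[cH]3[cH]4[c]57C(C)C)[O]CC[NH:3]1C>>COc1ccc(COc2ccc3c(c2)OC[C@H:1]3[OH:4])cc1.[Ru:5]<-1<-2<-3<-4<-56([N:3](C)CC[O]6)<-[cH]6[cH]1[c]2(C(C)C)[cH]3[cH]5[c]46C`. In the drawing C1-H5 and O4-H3 form while Ru5-H5 and N3-H3 break. The change drawn is a transfer of two hydrogens, one from ruthenium and one from nitrogen, to a carbonyl group. In the starting complex Ru5 holds cymene and an amino alkoxide. In the starting form H5 sits on Ru5 and H3 on N3 of the amino arm, while the ketone C1-O4 belongs to a ring fused to a benzene ring bearing a para-methoxybenzyloxy group. The final form holds an alcohol at C1, now a stereocentre, and a ruthenium amido complex. A neural network potential named OrbMol v2 yielded energies and coordinates. At the start and at the end the two molecules form one complex. In the arrangement computed, the aromatic ring on C1 faces the ring ligand of Ru5.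

The forecaster had the drawing, the kind of step, the method and a note on the starting form, but no number. The forecaster expected H5 and H3 to move to C1 and O4 in one concerted but asynchronous step through an outer-sphere ring, with the hydride leading. It reasoned that the proton stayed largely on N3 in the transition structure, held by a strong hydrogen bond to the developing alkoxide on O4. It judged that the alkoxide arm, a strong donor, made the hydride rich and easy to release, and that a contact between the edge of the fused aromatic ring and the cymene added some stabilisation. Against this it set the benzyloxy group para to the carbonyl, which it expected to donate into that group and, with the ring conjugation, to make C1 less electrophilic and the barrier somewhat higher. It judged the climb modest, as the energies started from an associated minimum with the ketone already docked. It expected a mildly uphill step, with conjugation lost and the metal left as an unsaturated amido species, and with part of the cost recovered by donation from the alkoxide and amido lone pairs and by a hydrogen bond between the product alcohol and N3. It reasoned that an uphill step had a somewhat late saddle point, and it placed the hydride well advanced toward C1, with Ru5-H5 only moderately stretched.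

OrbMol v2 approximates ωB97M-V/def2-TZVPD; a small network taught at that level on similar steps corrected its electronic energies. Zero-point energy is left out of the electronic energies, and a hydrogen moves in this step. Barriers count from the starting minimum, as gas-phase electronic energy. The step takes a climb of 16.1 kcal/mol to the saddle point. Just one starting arrangement and conformer of the partners was followed. Counted from the start, the final form is 5.6 kcal/mol higher, and the profile gives 10.5 kcal/mol for the reverse step.

At the saddle point the hydride lies nearer to carbon than to the metal but still bridges both, and the proton is on the move. At the top of the barrier C1-H5 is 1.19 Å, and Ru5-H5 measures 2.07 Å at the top of the barrier. At the top of the barrier O4-H3 is 1.39 Å, and at the top of the barrier N3-H3 measures 1.14 Å. O4-C1 is 1.32 Å at the top of the barrier, and Ru5-N3 measures 2.12 Å at the top of the barrier. The angle Ru5-H5-C1 is 147° at the top of the barrier, and the angle N3-H3-O4 is 173° at the top of the barrier. No bond lengths are given for the start and the end, as too few were checked. A stop on the way, at an ion pair in which only the hydride has moved, is not ruled out by this method, and it would mean a second saddle point.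

Set beside the forecast, the energies read as follows: the guess for the barrier, 10.0 kcal/mol, turned out 6.1 kcal/mol too low, and the guess of 5.0 kcal/mol for the end minus the start turned out 0.6 kcal/mol too low. For the moving hydride, the guess for C1-H5 at the transition state, 1.58 Å, ended up 0.39 Å too long, and the forecast of 1.74 Å for Ru5-H5 in the transition structure ended up 0.33 Å too short.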